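How close do the two reacting carbons stand at the transition state of this step? The reaction as drawn is `Cc1c(C(OC)=O)c(CNc2ccc(Cl)c(Cl)c2)c(OC[CH:7]=[CH2:9])[c:1]c1OC>>c1(cc(Cl)c(cc1)Cl)NCc1c(C(OC)=O)c(C)c([c:1]2[C@@H:7](COc21)[CH2:9])OC`. The drawing shows a five-membered ring closure by an aryl radical on an allyl group.

In the reactant, C1 is a ring carbon that bears no substituent and carries the unpaired electron. One of its ring neighbours bears a methoxy group; the other bears the oxygen of the allyl ether. That oxygen is joined to a methylene carbon, which is joined to C7, and C7 is doubly bonded to the terminal carbon C9. The remaining ring positions hold a methyl group, the ester group and a methylene group linked to the nitrogen of the dichlorophenyl amine. The new bond is C7-C1, and no bond breaks. C9-C7 drops to a single bond, and in the product as drawn the unpaired electron sits on C9.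

How far apart are C7 and C1 at the saddle point, and what has become of C9-C7 there? The transition state shows a C7-C1 separation of 2.25 Å at the transition state and a C9-C7 distance of 1.35 Å in the transition structure. For comparison, the alkene bond shows C9-C7 at 1.32 Å at the start of the path and a C9-C7 distance of 1.48 Å at the end of the path. The new ring bond comes to a C7-C1 distance of 1.52 Å at the end of the path.

How high is the barrier to this closure, and where does the step end? On the energies, the zero is the minimum on the reactant side, with gas-phase electronic energy. The origin of both energies and geometries is a neural network potential named OrbMol v2. In the calculation, the closure has a barrier of 4.0 kcal/mol. For the step as a whole, the computation yields a reaction energy that comes to -30.3 kcal/mol from one end of the path to the other. The path started from a single starting conformer. The potential imitates ωB97M-V/def2-TZVPD.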